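`C[n:1]1[n:6][n:9][c:4](-c2ccccc2-c2cc(F)cc(F)c2)[n:5]1`

Which groups sit on or next to the reacting atoms? A methyl group stands on N1 and an aryl group on C4, while the other ring atoms, N5, N6 and N9, bear no substituent. The aryl group is a phenyl ring that carries, on the carbon next to the one bonded to C4, a second phenyl ring with fluorine at both meta positions. The reaction as drawn is `C[n:1]1[n:6][n:9][c:4](-c2ccccc2-c2cc(F)cc(F)c2)[n:5]1>>C[N-:1][N+:5]#[C:4]c1ccccc1-c1cc(F)cc(F)c1.[N:6]#[N:9]`.

The step drawn here, read from left to right, is a loss of dinitrogen from a 2,5-disubstituted tetrazole to a nitrile imine.

How are the atoms joined in the reactant? The ring has five members, in the order N1, N6, N9, C4, N5 and back to N1. N5 is the single atom linking N1 and C4 on one path round the ring. N6 and N9 form the adjacent pair that links them on the other path.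

Which bonds break? There are two: C4-N9 and N1-N6. They lie at the two ends of the N6-N9 unit, and that unit leaves as a molecule of its own.

What is new in the products? N6-N9 is the triple bond of dinitrogen. C4-N5 is drawn as a triple bond in the open chain that remains. In that chain N5 bears a formal positive charge and stays bonded to N1, and N1, still carrying its methyl group, bears a formal negative charge. The aryl group stays on C4.

On geometries from B3LYP-D3(BJ)/def2-SVP throughout: electronic energies in the gas phase, with barriers from the reactant at its lowest located minimum.

+1.1 kcal/mol: by so much this step's barrier moves from M06-2X/def2-TZVP, 49.5 kcal/mol, to ωB97M-V/def2-TZVP, 50.6 kcal/mol. For that change the class's median is +1.3 kcal/mol over 171 steps computed alike; eight of ten lie between +0.7 kcal/mol and +1.8 kcal/mol; this step lies inside that span. Add the class's median to a barrier at M06-2X/def2-TZVP: in eight of ten or more of these steps the sum lay within 0.6 kcal/mol of the barrier at ωB97M-V/def2-TZVP; on a next step of the class allow for as much. For this step the sum is 50.8 kcal/mol and the barrier at ωB97M-V/def2-TZVP 50.6 kcal/mol: 0.2 kcal/mol apart, within the allowance; taken as it is, the barrier at M06-2X/def2-TZVP misses that at ωB97M-V/def2-TZVP by 1.1 kcal/mol; this step is one of the 171 steps counted.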